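`C[c:6]1[n:5][cH:3][cH:2][n:8][n:11]1.C[C:7](C)=[CH2:4]>>C[C@:6]12[N:5]=[CH:3][C@H:2]([N:8]=[N:11]1)[CH2:4][C:7]2(C)C`

`C[c:6]1[n:5][cH:3][cH:2][n:8][n:11]1.CC(C)[C:7](C)=[CH2:4]>>CC(C)[C@:7]1(C)[C@@:6]2(C)[N:5]=[CH:3][C@H:2]([N:8]=[N:11]2)[CH2:4]1`

Read from left to right, both reactions drawn here are of one class: each is a Diels-Alder reaction of an azine with an alkene or allene.

Single change: the methyl member has a methyl group on C7 where the isopropyl member has an isopropyl group. That group sits directly on a reacting atom: C7 is one end of the new bond C6-C7. Everything else in the two drawings is identical. The azine in each member is the same triazine, a six-membered ring of C6, N5, C3, C2, N8 and N11, with a methyl group on C6. The alkene has a methylene end, C4, double-bonded to C7, and C7 holds one further methyl group in both members. Two bonds form in each reaction, C6-C7 and C2-C4, and none breaks as drawn. So the two alkene carbons add across C6 and C2, ring carbons opposite each other. C7-C4 drops to a single bond. In the ring, N11-N8 and N5-C3 rise to double bonds, while C6-N11, N8-C2, C6-N5 and C3-C2 drop to single bonds. Each product is a bicycle: bridgeheads C6 and C2 are linked by three bridges of two atoms each, N5-C3, N11-N8 and C7-C4. C7 ends up with two methyl groups in the methyl member's product, and with one methyl and one isopropyl group in the isopropyl member's.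

Both members' barriers are counted from the separated molecules; at 1.0 kcal/mol or less a gap counts as too close to call; no structure is optimised anew for either level: the geometries are those of B3LYP-D3(BJ)/def2-SVP; every barrier below is an electronic energy in the gas phase.

At B3LYP/def2-SVP, the methyl member has a barrier of 29.9 kcal/mol and the isopropyl member one of 32.1 kcal/mol: the methyl member has the lower barrier, by 2.2 kcal/mol.

For the methyl member the barrier at B3LYP-D3(BJ)/def2-SVP is 18.7 kcal/mol, for the isopropyl member it is 19.2 kcal/mol; at 0.5 kcal/mol apart the two are too close to call.

Going from B3LYP/def2-SVP to B3LYP-D3(BJ)/def2-SVP, the barrier of the methyl member moves by -11.2 kcal/mol, that of the isopropyl member by -12.9 kcal/mol; the gap between the two, counted as the isopropyl member's barrier less the methyl member's, changes from +2.2 kcal/mol to +0.5 kcal/mol, by 1.7 kcal/mol.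

Taking the counted pairs of the class together, 319 pairs of 277 reactions, the median size of a barrier's move is 10.9 kcal/mol, that of a gap's move 0.9 kcal/mol; 2.1 kcal/mol or less is the move of eight gaps in ten; the order that is called at B3LYP/def2-SVP, in 210 pairs, stands at B3LYP-D3(BJ)/def2-SVP in 143, is turned round in 3 and is too close to call in 64; this pair is one of those counted.

Turning to a further pair of the class, the estimate of the gap at B3LYP-D3(BJ)/def2-SVP is the gap at B3LYP/def2-SVP, to within 2.1 kcal/mol in eight cases of ten; against a gap's 0.9 kcal/mol, a barrier's own median move is 10.9 kcal/mol: twice as much or more; the 2.1 kcal/mol comes from the spread of the gaps' moves and says nothing of the error of either level.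

Worked on this pair: a move of 1.7 kcal/mol, within the allowance of 2.1 kcal/mol; the methyl member has the lower barrier at B3LYP/def2-SVP; at B3LYP-D3(BJ)/def2-SVP the two are too close to call.

How often such an estimate holds was counted on some computed cases of the class; for further cases it may hold less often.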